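The bonds to be made and broken can be read from the reaction as drawn: `[CH2:2]=[N+:4]=[N-:9].CC[C:5](C(=O)OC)=[CH2:1]>>CC[C@:5]1(C(=O)OC)[N:9]=[N:4][CH2:2][CH2:1]1`. As drawn, from left to right, this step is a 1,3-dipolar cycloaddition of a diazo compound to an alkene. Two bonds have to be made, C2-C1 and N9-C5, and no bond is broken outright: every atom of the two reactants stands in the product. The diazo partner, diazomethane, `[CH2:2]=[N+:4]=[N-:9]`, is a chain of three heavy atoms. C2 is its carbon end and bears two hydrogens, N4 is the central nitrogen with the formal positive charge, and N9 is the terminal nitrogen with the formal negative charge. The alkene, `[CH2:1]=[C:5](CC)C(=O)OC`, has two carbons in its double bond, and they differ in what they carry. C1 is a methylene end with two hydrogens. C5 has no hydrogen; it bears an ethyl group and a methyl ester group, the latter attached through its carbonyl carbon. The new bonds join the carbon end of the diazo compound to the methylene end of the alkene, and the terminal nitrogen to the substituted alkene carbon. C2-N4 drops to a single bond, and C1-C5 drops to a single bond. N4-N9 is drawn as a double bond on both sides of the arrow. At the saddle point the reacting atoms form a ring of five atoms, and the ester carbonyl group is s-cis to the reacting C1-C5 double bond. The product, `CC[C@@:5]1(C(=O)OC)[CH2:1][CH2:2][N:4]=[N:9]1`, holds a new five-membered ring of C5, N9, N4, C2 and C1, with no formal charge on N4 or N9. C5 now bears the ethyl group, the ester group, N9 and C1, four different substituents. The geometries come from B3LYP-D3(BJ)/def2-SVP; the barriers, electronic energies in the gas phase, count from the separated molecules. The barrier of this step: 6.7 kcal/mol at B3LYP-D3(BJ)/def2-SVP; 9.0 kcal/mol at B3LYP-D3(BJ)/def2-TZVP; the move, +2.3 kcal/mol. For that change the class's median is +2.9 kcal/mol over 633 steps computed alike; eight of ten lie between +2.1 kcal/mol and +4.3 kcal/mol; this step lies inside that span. A next step of this class computed alike: its barrier at B3LYP-D3(BJ)/def2-SVP plus the class's median, give or take 1.4 kcal/mol, is what to expect at B3LYP-D3(BJ)/def2-TZVP: it held in eight of ten or more of these steps. For this step too the sum came within the allowance: 9.6 kcal/mol, 0.6 kcal/mol from its barrier at B3LYP-D3(BJ)/def2-TZVP.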